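Let us take today's case slowly, and you begin with the drawing. One partner is `[H]/[N:8]=[O+:9]/[CH2-:4]`, a chain of three heavy atoms. N8 carries a hydrogen and is drawn with a double bond to O9. O9 bears the formal positive charge, and the methylene end C4 bears the formal negative charge. The other partner is `O=[CH:5]O`. Its carbon C5 holds a carbonyl oxygen, a hydroxyl group and the hydrogen H5. The product is `O=[C:5](O)[NH:8][O:9][CH3:4]`.

What has to happen to get from one side to the other? Compare the two sides atom by atom. C4-H5 forms, which turns the methylene end into a methyl group on O9. N8-C5 forms, which puts the nitrogen on the carbon that keeps its carbonyl oxygen and its hydroxyl group. C5-H5 breaks. Now count the atoms that take part: C4, O9, N8, C5 and H5. The reacting atoms form a ring of five atoms at the transition state, and H5 passes across it from one carbon to the other.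

That leaves you with questions that the drawing cannot settle. Where on the path does the transition state lie? How long are the three changing bonds there? Does H5 leave C5 and arrive at C4 in one motion or in two? How high is the barrier?

Two conventions are needed, and then we walk the path. On bond orders, by bond order is meant the Wiberg bond order in the IAO basis. On energies, energies are given in electronic energy at B3LYP-D3(BJ)/def2-SVP in the gas phase, unless something else is named, and a barrier is counted from the complex of the two partners.

Look now at the top of the climb, and keep your eye on H5 between its two carbons and on the gap between N8 and C5. The calculation places it as follows: 28% into the stretch of the path in which the bonds change, the electronic energy at B3LYP-D3(BJ)/def2-SVP in the gas phase stands at 11.4 kcal/mol above the complex of the two partners; C4-H5 is 1.62 Å long (bond order 0.28), N8-C5 is 1.97 Å long (0.42), C5-H5 is 1.23 Å long (0.64). That is the path's own summit, and the calculation gives a barrier of 11.4 kcal/mol in electronic energy above the complex of the two partners at B3LYP-D3(BJ)/def2-SVP in the gas phase. What does the second level make of the same geometry? There the calculation gives a barrier of 12.3 kcal/mol in electronic energy above the complex of the two partners at ωB97M-V/def2-TZVP//B3LYP-D3(BJ)/def2-SVP in the gas phase.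

Now the question about the hydrogen. Does it let go of one carbon and then take hold of the other? According to the calculation, along the path C5-H5 and C4-H5 change together.

What remains is the product end. Look there at the new methyl group on O9, at the link from N8 to C5, and at the distance that now separates H5 from the carbon it came from. In the calculation, 99% into the stretch of the path in which the bonds change, the electronic energy at B3LYP-D3(BJ)/def2-SVP in the gas phase stands at -50.9 kcal/mol above the complex of the two partners; C4-H5 is 1.11 Å long (bond order 0.95), N8-C5 is 1.45 Å long (0.95), C5-H5 is 2.72 Å long (0.00).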